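Student: What does nitrous oxide do to this alkene with its cyclobutyl group, and what barrier does the step carry?

Tutor: Let us begin with the drawing: `[N-:9]=[N+:1]=[O:7].C1CC([CH:2]=[CH2:4])C1>>C1CC([C@@H:2]2[O:7][N:1]=[N:9][CH2:4]2)C1`. As drawn, from left to right, this step is a 1,3-dipolar cycloaddition of nitrous oxide to an alkene.

On the alkene, C2 bears one hydrogen and the cyclobutyl group, while C4 is a methylene end with no substituent. Nitrous oxide is a chain of three atoms: O7 stands at one end, N1 in the middle with the formal positive charge, and N9 at the other end with the formal negative charge. The new bonds are O7-C2 and N9-C4, and they close a five-membered ring in the product. C2-C4 drops to a single bond, and O7-N1 drops to a single bond. The product bears no formal charges, and C2 is a stereocentre in it.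

The level is B3LYP-D3(BJ)/def2-SVP throughout, and the kind of energy is electronic; each barrier stands above the separated molecules; the geometries are those optimised in the gas phase, and a solvent model enters by single-point energies on them. This step's barrier stands at 21.5 kcal/mol in a conductor-like polarizable continuum model of acetonitrile and at 20.0 kcal/mol in the SMD (solvation model based on density) continuum model of acetonitrile, a shift of -1.5 kcal/mol with the change of model. Among the steps counted for the class, 284 in all, eight of ten shifts lie from -1.9 kcal/mol to -1.2 kcal/mol, around a median of -1.5 kcal/mol; this step, itself counted, lies within that span. Should a further step of the class come up, to get the barrier in the SMD model of acetonitrile, take 1.5 kcal/mol off the one in the conductor-like model of acetonitrile, the margin being 0.4 kcal/mol, the span's greatest distance from the median; the margin is on the shift alone, not on how true either model is. For the step at hand, 21.5 kcal/mol less 1.5 kcal/mol gives 20.0 kcal/mol, the very value computed in the SMD model of acetonitrile, to the tenth; had nothing been taken off, 1.5 kcal/mol would lie between the two.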